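Bonds to sort out in `CC(C)/[CH:5]=[S+:6]/[O-:8].O=C[CH:7]=[CH2:1]>>CC(C)[C@H:5]1[S:6][O:8][C@H:7](C=O)[CH2:1]1`: C5-C1 and O8-C7 form, C5-S6 drops to a single bond, and C1-C7 drops to a single bond. In `CC(C)/[CH:5]=[S+:6]/[O-:8]`, C5 bears the isopropyl group, S6 carries the positive formal charge and O8 the negative one. The alkene `[CH2:1]=[CH:7]C=O` brings C1, its methylene end, and C7, which bears the aldehyde group. C5, S6, O8, C7 and C1 make up a ring of five atoms in the neutral product `CC(C)[C@@H]1C[C@@H](C=O)OS1`. The step drawn here, read from left to right, is a 1,3-dipolar cycloaddition of a sulfine (a thiocarbonyl oxide) to an alkene. The transition state is exo, with the aldehyde carbonyl s-cis to the C1-C7 double bond, and its reacting atoms form a ring of five.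

Now the word I keep using loosely: the barrier. How high is it? Counted from which starting point? And how far does the number move when the geometries stay the same and only the level changes?

Convention for these notes: barriers are counted from the separated molecules; unless something else is named they are given in electronic energy, in the gas phase, at ωB97M-V/def2-TZVP//B3LYP-D3(BJ)/def2-SVP. The calculation gives a barrier of 16.9 kcal/mol in electronic energy above the separated molecules at ωB97M-V/def2-TZVP//B3LYP-D3(BJ)/def2-SVP in the gas phase.

The same saddle point also carries a barrier of 20.8 kcal/mol in electronic energy above the complex of the two partners at ωB97M-V/def2-TZVP//B3LYP-D3(BJ)/def2-SVP in the gas phase.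

Next, the gap between the two zeros at the level that made the geometries. Counted from the complex of the two partners the barrier in electronic energy at B3LYP-D3(BJ)/def2-SVP in the gas phase is 8.0 kcal/mol higher than counted from the separated molecules. Keep basis-set superposition in mind: with a double-zeta basis, partners that sit close use each other's basis functions, so the complex and the saddle point both come out a few kcal/mol too low relative to the separated molecules.

Now the level alone, with the structures held fixed. On the geometries optimised at B3LYP-D3(BJ)/def2-SVP, the saddle point's and those of the minima on both sides, the barrier in electronic energy above the separated molecules in the gas phase comes to 4.6 kcal/mol at B3LYP-D3(BJ)/def2-SVP, 14.0 kcal/mol at B3LYP/6-31G(d), 8.3 kcal/mol at M06-2X/6-31G(d), 16.2 kcal/mol at M06-2X/def2-TZVP and 16.9 kcal/mol at ωB97M-V/def2-TZVP.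

Three shifts against the geometry's own level go in the notes as well. In electronic energy in the gas phase, the change from B3LYP-D3(BJ)/def2-SVP to B3LYP/6-31G(d)//B3LYP-D3(BJ)/def2-SVP raises the barrier, counted from the separated molecules, by 9.5 kcal/mol. Next in line, in electronic energy in the gas phase, the change from B3LYP-D3(BJ)/def2-SVP to M06-2X/6-31G(d)//B3LYP-D3(BJ)/def2-SVP raises the barrier, counted from the separated molecules, by 3.7 kcal/mol. The third one: in electronic energy in the gas phase, the change from B3LYP-D3(BJ)/def2-SVP to M06-2X/def2-TZVP//B3LYP-D3(BJ)/def2-SVP raises the barrier, counted from the separated molecules, by 11.6 kcal/mol.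

Last question: where does the step lead? The step has a reaction energy of -30.9 kcal/mol in electronic energy between the minima at the two ends of the path at ωB97M-V/def2-TZVP//B3LYP-D3(BJ)/def2-SVP in the gas phase. The path shows a reaction energy of -35.6 kcal/mol in electronic energy between the minima at the two ends of the path at B3LYP-D3(BJ)/def2-SVP in the gas phase.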